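On the reactant side there are two small molecules, a ketenimine with a methyl group on nitrogen and nitrous acid: `C=[C:9]=[N:3]C.O=[N:4][OH:2]>>C=[C:9]([N:3](C)[N:4]=O)[OH:2]`. As for the names, partner A is `O=[N:4][OH:2]`, which bears O2 and N4, and partner B is `C=[C:9]=[N:3]C`, which bears N3 and C9. Across the carbon-nitrogen double bond of the ketenimine the acid adds its two parts: N3-N4 forms, C9-O2 forms, O2-N4 breaks. The reacting atoms make a ring of four at the transition state. In the calculation at the reactant end of the path the two partners lie side by side in one complex.

Reactant end of the path, transition state, product end: in that order, the Wiberg orders (IAO basis, at B3LYP-D3(BJ)/def2-SVP) of the bonds that change: N3-N4 0.01, 0.30, 1.21; C9-O2 0.00, 0.33, 1.09; O2-N4 1.06, 0.52, 0.00; N3-C9 2.07, 1.66, 1.06.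

O2-N4 is the single bond between the hydroxyl oxygen and the nitroso nitrogen of the acid, and N3-N4 is the link that makes the N-nitroso group of the product; of the bonds that form or break, O2-N4, which breaks, has come furthest at the transition state, 51% of its change in bond order, and N3-N4, which forms, least, 24%. The O2-N4 bond belongs to partner A, and to reach its shape at the transition state partner A needs 23.5 kcal/mol of electronic energy and partner B 9.5 kcal/mol at B3LYP-D3(BJ)/def2-SVP in the gas phase: the larger part of the distortion is partner A's. Against that cost stands an electronic interaction energy of -5.3 kcal/mol between the two distorted partners at the transition state at B3LYP-D3(BJ)/def2-SVP in the gas phase.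

In e, and once more in the order reactant end of the path, transition state, product end, the labelled atoms bear these IAO charges, at B3LYP-D3(BJ)/def2-SVP: N4 0.25, 0.26, 0.14; O2 -0.40, -0.57, -0.44; C9 0.20, 0.29, 0.31; N3 -0.23, -0.27, -0.04.

O2 is the hydroxyl oxygen, which keeps its hydrogen throughout and ends up on the central carbon C9 as an enol hydroxyl group; of the three places it is at the transition state that O2 is most negative: by 0.17 e against the reactant end of the path, by 0.13 e against the product end. Taken together, the labelled atoms bear more charge, whatever its sign, at the transition state than at either end of the path. The Wiberg orders of an atom's own changing bonds, summed at the reactant end of the path, then at the transition state, then at the product end: O2 (C9-O2 and O2-N4): 1.06, 0.85, 1.09, with its lowest value at the transition state. Lowest at the transition state, by 0.10 or more against both ends, in 95, neither lowest nor highest by that much in 5, highest in 0: that is how the sum of the orders of an atom's changing bonds stands in every 100 labelled atoms, in the steps computed for this set as this one was, that have two or more such bonds and are more negative at the transition state than at either end of the path; O2 is among the 95 with the lowest sum at the transition state.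

For the addition of the hydroxyl group and the nitroso group across the ketenimine, the calculation finds a barrier in electronic energy above the separated molecules at ωB97M-V/def2-TZVP//B3LYP-D3(BJ)/def2-SVP in the gas phase that comes to 37.4 kcal/mol.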